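The groups at the reacting atoms can be read straight from the drawn step: `Cc1ccc([C@@H:3]([C:4]#[CH:8])[O:9][S:7]C)cc1>>Cc1ccc([CH:3]=[C:4]=[CH:8][S@@:7](C)=[O:9])cc1`. As drawn, from left to right, this step is a [2,3]-sigmatropic rearrangement of a propargylic sulfenate to an allenyl sulfoxide. On the reactant side, C3 is a stereocentre that carries a hydrogen, a benzene ring with a methyl group para to C3, the alkyne carbon C4 and the oxygen O9. C4 is joined by a triple bond to C8, a terminal carbon with one hydrogen. O9 is singly bonded to the sulfur S7, whose other partner is a methyl group. The product is an allene, with C3, C4 and C8 in a chain of two cumulated double bonds. One end of that chain, C3, bears a hydrogen and the methyl-substituted ring and carries no stereo mark. The other end, C8, bears a hydrogen and the sulfoxide sulfur S7, which is a stereocentre as drawn, with a methyl group as its carbon substituent. C8-S7 is the new bond, joining the alkyne terminus to sulfur. C3-O9 is gone, and C3 has no oxygen neighbour on the product side. C4-C3 rises to a double bond, and O9-S7 rises to a double bond. C8-C4, drawn triple on the reactant side, is drawn double on the product side. Reaction energies are differences between the reactant and the product, each at its lowest located minimum; the comparison is of electronic energies in the gas phase; the two levels differ in how the energy is computed, not in the structures: the geometries are those of B3LYP-D3(BJ)/def2-SVP. At M06-2X/def2-TZVP this step's reaction energy is -3.9 kcal/mol; at ωB97M-V/def2-TZVP it is -5.6 kcal/mol, a shift of -1.7 kcal/mol. Among the 138 steps counted for this class, the shift has its median at -2.6 kcal/mol; -3.4 kcal/mol to -1.9 kcal/mol holds eight of ten; this step is among those counted and lies over that span. For a further step of this class, the reaction energy at ωB97M-V/def2-TZVP is estimated as the one at M06-2X/def2-TZVP less 2.6 kcal/mol, with a margin of 0.8 kcal/mol, as far as that span reaches from the median; what the margin covers is the shift's spread among the counted steps, not the error of either level. This step by the rule: -3.9 kcal/mol less 2.6 kcal/mol comes to -6.5 kcal/mol, against -5.6 kcal/mol at ωB97M-V/def2-TZVP, a gap of 0.9 kcal/mol, outside the margin; if the 2.6 kcal/mol is left out, the gap comes to 1.7 kcal/mol.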